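Here is the coupling step: `[Pd+:2](<-[P:4](C)(C)C)([c:3]1c(c(=O)n(-c2cc(cc(C)c2)C)nc1)Oc1ccc(CO)cc1)<-[OH:6][B-:5](O)([c:1]1ccc(F)cc1)O>>[Pd:2](<-[P:4](C)(C)C)([c:1]1ccc(cc1)F)([c:3]1cnn(-c2cc(cc(C)c2)C)c(c1Oc1ccc(CO)cc1)=O)<-[OH:6][B:5](O)O`. Begin at the fluorine on the far ring and walk across that ring to C1, then on to B5, a negatively charged boron with three hydroxyl groups. One of those, O6, gives both its electrons to the positively charged Pd2. At the start C1 is bound to B5 and already reaches the fourth site on Pd2. The phosphine is trimethylphosphine, bound through P4. The remaining place on the metal goes to C3, a carbon of a pyridazinone ring that carries a dimethylphenyl group on nitrogen and, on the carbon beside C3, an ether oxygen leading to a phenyl ring with a hydroxymethyl group. The step is an aryl transfer from boron to palladium (a transmetalation). At the end the drawing shows neutral boric acid, still attached to Pd2 through O6. The neural network potential OrbMol v2 supplied both geometries and energies.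

The forecaster read the start as a zwitterion, with a cationic metal facing an anionic borate, and took the lean of C1 toward the metal as much of the approach already paid for. What remained, in that view, was a shift round the ring of Pd2, O6, B5 and C1, with the electron-rich borate carbon sliding from boron to palladium and the fluoroaryl ring tilting until it stood upright to the coordination plane. Charge flowed easily from anion to cation, the forecaster reasoned, and so the barrier ought to be low, though the phosphine across from C1 worked against a very tight bond and kept the barrier from vanishing. At the transition state the forecaster pictured a bridging carbon, with the palladium bond almost made and the boron bond stretched only part of the way. Boron was then to relax to boric acid, held by O6 as a weak donor across from C3. Losing the charge separation and gaining a true metal-aryl bond made the step look clearly downhill, the forecaster judged, with the loosely held boric acid and the neighbouring aryl groups trimming the gain.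

The measure is gas-phase electronic energy, from the starting minimum, unless noted. The calculation shows a barrier of 13.0 kcal/mol in electronic energy. The path was traced from one starting conformer. The forecast of 10.0 kcal/mol for the barrier in electronic energy proved 3.0 kcal/mol too low. The same saddle point carries a free energy barrier of 12.9 kcal/mol at 298 K (low modes treated after Grimme). The second minimum sits 2.7 kcal/mol below the first in electronic energy. For end minus start in electronic energy the forecast stood at -18.0 kcal/mol, 15.3 kcal/mol too low. In free energy at 298 K, end minus start is -2.4 kcal/mol. The end structure faces 15.7 kcal/mol in electronic energy for the reverse step. The potential aims to copy ωB97M-V/def2-TZVPD.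

Now the bonds. Pd2-C1 forms and C1-B5 breaks. Pd2-C1 runs from 2.50 Å at the start to 2.21 Å in the transition structure and to 2.06 Å at the end. On the forming bond at the saddle point the forecaster gave 2.20 Å, which is 0.01 Å too short. C1-B5 is 1.65 Å at the start and 2.00 Å at the transition state. The guess for the breaking bond at the saddle point, 1.90 Å, proved 0.10 Å too short. The sum of the three oxygen-boron-oxygen angles at B5 moves from 328° through 342° at the saddle point to 360°. B5-O6 reads 1.47 Å in the transition state, against 1.54 Å at the start and 1.39 Å at the end. Last, the frame of the metal. At the transition state the four atoms on Pd2 pair off, C1 across from P4 and O6 across from C3. At the transition state the angle C3-Pd2-O6 comes to 176°; it is 177° at the start and 175° at the end. Pd2-P4 moves from 2.22 Å at the start to 2.27 Å at the saddle point and to 2.35 Å at the end. No further arrangement of the groups round palladium was computed.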